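`[C-:5]#[O+:7].NCC[CH3:3]`

Two bonds to make, C5-H3 and C3-C5, and one to break, C3-H3, all in the same step: `[C-:5]#[O+:7].NCC[CH3:3]>>NCC[CH2:3][CH:5]=[O:7]`. On the left stand carbon monoxide, `[C-:5]#[O+:7]`, and the amine `[CH3:3]CCN`. On the right stands a single molecule, `NCC[CH2:3][CH:5]=[O:7]`. Counting atoms, everything on the left turns up on the right, and nothing leaves. Reading the labels: C3 is the methyl carbon at the chain end opposite the nitrogen, with H3 as one of its three hydrogens. C5 is the carbon of carbon monoxide, drawn with a formal minus charge, and O7 is its oxygen, drawn with a formal plus charge. On the right C5 carries the former H3, C3 and O7, and no atom has a formal charge, so H3 has moved from C3 to C5 and C5 now links to the chain at C3. The chain goes from three carbons to four, with C5 as its new end. C5-O7 is drawn triple on the left and double on the right. The amino group and the two methylene carbons between it and C3 are drawn the same on both sides. Both new bonds meet at C5. For the shape of the saddle point: C3, H3 and C5 make a ring of three atoms at the transition state, and C5-O7 lies outside it.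

Conventions before any numbers: unless something else is named, an energy here is an electronic energy at B3LYP-D3(BJ)/def2-SVP in the gas phase, and a barrier is counted from the complex of the two partners. Also, by bond order is meant the Wiberg bond order in the IAO basis, by charge the IAO charge.

Now along the path, from the reactant end. Look at H3, C3 and C5: at 50% of the stretch of the path in which the bonds change the electronic energy at B3LYP-D3(BJ)/def2-SVP in the gas phase is 57.2 kcal/mol above the complex of the two partners, with C5-H3 at 1.25 Å (bond order 0.44), C3-C5 at 2.19 Å (0.41), C3-H3 at 1.32 Å (0.46). Where does the transition state lie? The transition state comes at 64% of the stretch of the path in which the bonds change. How high is the barrier? The calculation gives a barrier in electronic energy above the complex of the two partners at B3LYP-D3(BJ)/def2-SVP in the gas phase that comes to 80.1 kcal/mol, alongside a barrier in electronic energy above the complex of the two partners at ωB97M-V/def2-TZVP//B3LYP-D3(BJ)/def2-SVP in the gas phase that comes to 88.8 kcal/mol. How far have the three forming and breaking bonds got at that point? The three forming and breaking bonds have made 83% of their change in bond order at the transition state, on average: by that measure (under 40% early, over 60% late) it is late; where it lies on the way, in per cent of the stretch, is another measure. How does C3-C5 stand against the other two bonds there? At the transition state, C5-H3 is further along than C3-C5, and C3-H3 is further along than C3-C5 at the transition state. The path runs in one stage.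

Then C3-H3 and C3-C5 once more: at 77% of the stretch of the path in which the bonds change the electronic energy at B3LYP-D3(BJ)/def2-SVP in the gas phase is 61.2 kcal/mol above the complex of the two partners, with C5-H3 at 1.09 Å (bond order 0.91), C3-C5 at 2.04 Å (0.76), C3-H3 at 2.09 Å (0.00). The point at 77% of that stretch is not the path's end: its energy stands 66.6 kcal/mol above the minimum at the product end of the path. Across the step the calculation finds a reaction energy of -5.4 kcal/mol in electronic energy between the minima at the two ends of the path at B3LYP-D3(BJ)/def2-SVP in the gas phase.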